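`[CH2:5]=[NH+:6][CH2-:3].COC(=O)C[C:7](C)=[CH2:8]`

The ring in which the bonds change has five atoms, C3, N6, C5, C8 and C7, and it can be read off the reaction as drawn: `[CH2:5]=[NH+:6][CH2-:3].COC(=O)C[C:7](C)=[CH2:8]>>COC(=O)C[C@@:7]1(C)[CH2:3][NH:6][CH2:5][CH2:8]1`. As drawn, from left to right, this step is a 1,3-dipolar cycloaddition of an azomethine ylide to an alkene. Partner A is `[CH2:5]=[NH+:6][CH2-:3]`, which bears C3, C5 and N6, and partner B is `[CH2:8]=[C:7](C)CC(=O)OC`, which bears C7 and C8.

Comparing the two sides of the drawing, two bonds form, C5-C8 and C3-C7. C5-N6 drops to a single bond. C8-C7 drops to a single bond. C3 and C5 are both methylene ends, joined through N6, which bears one hydrogen. The two alkene carbons are different: C8 is a bare methylene end, whereas C7 carries a methyl group and a methylene group linked to the ester group. In the product, C7 has four carbon neighbours. This difference between the alkene carbons raises the central question. Does one new bond run ahead of the other at the saddle point, and how far has each come?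

The optimised saddle point is exo, with methyl as the reference group, and it has 2.43 Å for C5-C8 and 2.45 Å for C3-C7 at the transition state. For comparison, the finished ring has a C5-C8 distance of 1.55 Å at the product end of the path and a C3-C7 distance of 1.55 Å. By bond order is meant the Wiberg bond order in the IAO basis, by charge the IAO charge, at B3LYP-D3(BJ)/def2-SVP. In these terms, the bond order of C5-C8 at the transition state, 0.29, and that of C3-C7, 0.26, are about the same, and the two forming bonds have made 28% of their change in bond order on average at the transition state. At the transition state, C5-C8 and C3-C7 are about equally far along, and along the path C5-C8 and C3-C7 change together. The ring bonds inside the partners appear as C5-N6 with a bond order of 1.35 at the transition state, N6-C3 with a bond order of 1.33 and C8-C7 with a bond order of 1.61. Where does this point lie between the two ends of the path? The saddle point is early, and the path has a single stage.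

Which partner gives electrons on the way there? Partner A has given up 0.14 e of charge at the transition state, and partner B has taken up 0.14 e of charge at the transition state. The frontier orbitals of the separate partners offer a second view of the same question: the gap from the HOMO of partner B to the LUMO of partner A at B3LYP-D3(BJ)/def2-SVP, 6.9 eV, is larger than the gap from the HOMO of partner A to the LUMO of partner B at B3LYP-D3(BJ)/def2-SVP, 4.5 eV.

The remaining questions concern energy. Unless something else is named, barriers are counted from the complex of the two partners and given in free energy (low modes after Grimme, 1 M), in the gas phase, at ωB97X-D/def2-TZVP//B3LYP-D3(BJ)/def2-SVP. What does it cost to bend each partner into its shape at the saddle point? The electronic distortion energy of partner A at B3LYP-D3(BJ)/def2-SVP in the gas phase, 8.1 kcal/mol, and that of partner B, 8.3 kcal/mol, are about the same. Against this cost stands an electronic interaction energy of -20.6 kcal/mol between the two distorted partners at the transition state at B3LYP-D3(BJ)/def2-SVP in the gas phase. How high is the climb? The calculation gives a barrier of 14.3 kcal/mol above the complex of the two partners, in free energy (low modes after Grimme, 1 M) at ωB97X-D/def2-TZVP//B3LYP-D3(BJ)/def2-SVP in the gas phase. Where does the step end? The path closes with a -53.5 kcal/mol reaction energy between the minima at the two ends of the path, in free energy (low modes after Grimme, 1 M) at ωB97X-D/def2-TZVP//B3LYP-D3(BJ)/def2-SVP in the gas phase.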